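`C[C:8]([CH3:10])=[C:5](C)[N-:4][N+:7]#[C:1]c1ccc(Cl)cc1`

Start with the groups around the reacting atoms. C1 holds a chlorophenyl ring and is triply bonded to N7, which carries the formal positive charge. N4, joined to N7, carries the formal negative charge, and its other neighbour is C5. C5 bears a methyl group and a double bond to C8. C8 bears two methyl groups, and one of these is C10, with H10 among its three hydrogens. The reaction as drawn is `C[C:8]([CH3:10])=[C:5](C)[N-:4][N+:7]#[C:1]c1ccc(Cl)cc1>>C[C:8](=[CH2:10])/[C:5](C)=[N:4]\[N:7]=[CH:1]\c1ccc(Cl)cc1`. As drawn, from left to right, this step is a [1,6] shift of hydrogen from a methyl group, cis to the dipole on the far carbon of the vinyl group, to the nitrile carbon of an N-vinyl nitrile imine, giving an azine. This shift is one of two rival steps of this nitrile imine, and this calculation does not show it to beat the other, ring closure to a 4H-pyrazole.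

The drawing tells which bonds must change. H10-C10 breaks and H10-C1 forms, so H10 passes from C10 to C1, the two ends of the chain through C8, C5, N4 and N7. C10-C8 gains double-bond character, C8-C5 drops to a single bond and C5-N4 rises to a double bond. N7-C1, triple on the left, is drawn double on the right, where C1 carries the former H10 and the chlorophenyl ring. The product has no formal charges as drawn. The methyl group on C5 and the other methyl group on C8 stand unchanged on both sides.

What the drawing leaves open is the energy and the place of the transition state. Here the level is B3LYP-D3(BJ)/def2-SVP in the gas phase, energies are told in electronic energy and a barrier is measured from the minimum at the reactant end of the path, save where something else is named. By bond order is meant the Wiberg bond order in the IAO basis, by charge the IAO charge. Where does the transition state lie? 49% of the stretch of the path in which the bonds change lies before the transition state. Attention goes to H10, C10 and C1. At 49% of the stretch of the path in which the bonds change, the electronic energy at B3LYP-D3(BJ)/def2-SVP in the gas phase is 18.6 kcal/mol above the minimum at the reactant end of the path, with H10-C1 at 1.41 Å (bond order 0.40), H10-C10 at 1.32 Å (0.52).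

How high is the barrier? The calculation gives a barrier of 18.6 kcal/mol at B3LYP-D3(BJ)/def2-SVP in the gas phase, in electronic energy, above the minimum at the reactant end of the path. Beside it stands a barrier of 21.6 kcal/mol at ωB97M-V/def2-TZVP//B3LYP-D3(BJ)/def2-SVP in the gas phase, in electronic energy, above the minimum at the reactant end of the path. Is this transition state early or late? Early or late is judged here by the bond orders: on average the two forming and breaking bonds have come 44% of their way at the transition state (early under 40%, late over 60%), which makes it central; the place on the way, in per cent of the stretch, is a second measure. The path runs in one stage.

How much of H10-C10 is left towards the end of the stretch? At 95% of the stretch of the path in which the bonds change, the electronic energy at B3LYP-D3(BJ)/def2-SVP in the gas phase is 2.3 kcal/mol above the minimum at the reactant end of the path, with H10-C1 at 1.10 Å (bond order 0.87), H10-C10 at 1.99 Å (0.04). From the point at 95% of that stretch the energy has 27.8 kcal/mol yet to fall to the minimum at the product end of the path. Overall the shift has a -25.5 kcal/mol reaction energy at B3LYP-D3(BJ)/def2-SVP in the gas phase, in electronic energy, between the minima at the two ends of the path.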